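I start with the bonds. Here is the step as drawn: `O=[C:2]=[C:1](F)F.Clc1ccccc1C[C:3]#[CH:6]>>O=[C:2]1[C:1](F)(F)[C:3](Cc2ccccc2Cl)=[CH:6]1`. C1-C3 forms and C2-C6 forms, and both are new bonds between the two molecules. C1-C2, double on the left side, drops to a single bond. C6-C3, triple on the left side, drops to a double bond. Now I read the atoms off. C2 keeps its oxygen and C1 keeps both fluorines. C3 keeps the methylene that links it to the chlorinated benzene ring, and C6 keeps its hydrogen. The left side has two molecules and the right side has one. C1, C2, C6 and C3 are joined in turn, so the product as drawn holds a ring of four atoms. The methylene and the chlorinated benzene ring stay as drawn.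

As drawn, from left to right, this step is a [2+2] cycloaddition of a ketene with an alkyne to a cyclobutenone.

I have two questions. How high is the saddle point between these two sides? How far does that number differ from level to level? I settle the structures now: the saddle point and the minima on both sides were optimised at B3LYP-D3(BJ)/def2-SVP. Every other level I take is a single point on those structures.

One convention for the energies: the setting, unless another is named: electronic energy, B3LYP-D3(BJ)/def2-SVP, the gas phase, with a barrier measured from the separated molecules. The calculation gives the step a barrier of 1.7 kcal/mol above the separated molecules, in electronic energy at B3LYP-D3(BJ)/def2-SVP in the gas phase.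

What about the complex that the two partners form on the way in? That starting point carries a barrier of 8.9 kcal/mol above the complex of the two partners, in electronic energy at B3LYP-D3(BJ)/def2-SVP in the gas phase. Counted from the complex of the two partners the barrier in electronic energy at B3LYP-D3(BJ)/def2-SVP in the gas phase is 7.2 kcal/mol higher than counted from the separated molecules. The depth of the complex is no sharp number here: in a double-zeta basis close partners borrow each other's basis functions, and that lowers both the complex and the transition state by a few kcal/mol against the separated molecules.

And the whole step, from one side to the other? I write down a reaction energy that comes to -75.0 kcal/mol between the separate, relaxed molecules of the two sides, in electronic energy at B3LYP-D3(BJ)/def2-SVP in the gas phase.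

Next I take another level, on the structures I already have. What does it give for the saddle point? It gives a barrier of 0.3 kcal/mol above the separated molecules, in electronic energy at PBE0-D3(BJ)/def2-SVP//B3LYP-D3(BJ)/def2-SVP in the gas phase. From B3LYP-D3(BJ)/def2-SVP to PBE0-D3(BJ)/def2-SVP//B3LYP-D3(BJ)/def2-SVP the barrier, counted from the separated molecules, falls by 1.4 kcal/mol; both barriers are in electronic energy in the gas phase. With the complex as the zero, I note a barrier of 6.4 kcal/mol above the complex of the two partners, in electronic energy at PBE0-D3(BJ)/def2-SVP//B3LYP-D3(BJ)/def2-SVP in the gas phase. For the whole step I have a reaction energy that comes to -84.2 kcal/mol between the separate, relaxed molecules of the two sides, in electronic energy at PBE0-D3(BJ)/def2-SVP//B3LYP-D3(BJ)/def2-SVP in the gas phase.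

One level remains, again on the same structures. What number does it put on the saddle point? I get a barrier of 5.4 kcal/mol above the separated molecules, in electronic energy at ωB97X-D/def2-SVP//B3LYP-D3(BJ)/def2-SVP in the gas phase. From B3LYP-D3(BJ)/def2-SVP to ωB97X-D/def2-SVP//B3LYP-D3(BJ)/def2-SVP the barrier, counted from the separated molecules, rises by 3.7 kcal/mol; both barriers are in electronic energy in the gas phase. The two ends of the step come out with a reaction energy that comes to -80.8 kcal/mol between the separate, relaxed molecules of the two sides, in electronic energy at ωB97X-D/def2-SVP//B3LYP-D3(BJ)/def2-SVP in the gas phase.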